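What does this hydroxyl-bearing ring do on its own, and how far does its barrier depend on the kind of calculation?

Start with the drawing, `O[c:4]1[n:3]o[cH:2][cH:9]1>>O[C:4]1=[CH:9][C@@H:2]2O[N:3]12`. A hydroxyl group sits on C4, next to N3, and C2 and C9 bear one hydrogen each. What changes in this step is this: a carbon-nitrogen bond forms, an aromatic carbon-carbon bond becomes a double bond, an aromatic carbon-carbon bond becomes a single bond, an aromatic carbon-nitrogen bond becomes a single bond, an aromatic carbon-oxygen bond becomes a single bond and an aromatic nitrogen-oxygen bond becomes a single bond; the class of this step holds steps that start from one molecule, taken from two public data sets and computed anew, that share one pattern of such changes with it. Of a structure only the changing bonds, and which of them have an atom in common, decide on membership; 10 non-hydrogen atoms is the largest member's size.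

The reactant is a hydroxy-substituted isoxazole, a five-membered aromatic ring in which the ring oxygen stands between N3 and C2, while C9 links C2 to C4. N3 carries no hydrogen. C2 and N3 stand on either side of the ring oxygen, so a bond between them spans that one atom. N3-C2 forms across the ring. C2-C9 drops to a single bond, C4-N3 drops to a single bond, and C4-C9 rises to a double bond. The product is a fused bicycle: a three-membered ring of C2, N3 and the ring oxygen shares the new bond with a four-membered ring of C2, C9, C4 and N3. C2 is now a saturated stereocentre, drawn with one configuration, and bears its hydrogen, the ring oxygen, N3 and C9. N3 is now bonded to C2, C4 and the ring oxygen. The hydroxyl group now stands on a carbon of the C4-C9 double bond.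

Gas phase, electronic energies, barriers from the minimum at the reactant end of the path; the geometries come from B3LYP-D3(BJ)/def2-SVP. At M06-2X/def2-TZVP this step's barrier is 94.4 kcal/mol, at ωB97M-V/def2-TZVP 93.1 kcal/mol: a move by -1.3 kcal/mol. Among the 33 steps of its class computed alike the median move is -1.3 kcal/mol; between -1.9 kcal/mol and -1.1 kcal/mol lie eight of ten: this step lies inside that span. Take the barrier at M06-2X/def2-TZVP of a next step computed alike and add the median of its class; the barrier at ωB97M-V/def2-TZVP should lie within 0.6 kcal/mol of that: of the steps counted, eight of ten or more bear that out. With nothing added this step's barriers at M06-2X/def2-TZVP and at ωB97M-V/def2-TZVP lie 1.3 kcal/mol apart; once the median is added the distance is 0.0 kcal/mol (the sum: 93.1 kcal/mol): within the allowance. This step is itself among the 33 steps counted.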